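`Fc1ccc([C:3]#[N+:7][O-:8])cc1.FC(F)(F)[C:5]#[CH:4]>>Fc1ccc(-[c:3]2[n:7][o:8][cH:4][c:5]2C(F)(F)F)cc1`

`Fc1ccc([C:3]#[N+:7][O-:8])cc1.OC[C:5]#[CH:4]>>OC[c:5]1[c:3](-c2ccc(F)cc2)[n:7][o:8][cH:4]1`

As drawn, from left to right, either reaction is a 1,3-dipolar cycloaddition of a nitrile oxide to an alkyne.

What stays the same is the nitrile oxide: the trifluoromethyl member and the hydroxymethyl member start from one and the same reagent, a benzene ring with a fluorine para to the carbon C3. In that reagent C3 sits on the ring and is triple-bonded to N7, which is drawn with a positive charge, and N7 is bonded to O8, which is drawn with a negative charge. The partner in each reaction is a terminal alkyne, with C5 and C4 joined by a triple bond and one hydrogen on C4.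

In both reactions two bonds form, C3-C5 and O8-C4, and no bond is drawn as breaking. C3-N7 is drawn triple in the reagent and double in the product, and C5-C4 is drawn triple in the alkyne and double in the product.

The one group that is changed sits on C5: a trifluoromethyl group in the trifluoromethyl member, a hydroxymethyl group in the hydroxymethyl member. It stands directly on a reacting atom, one that gains a new bond to C3.

Each product is a ring of five atoms, C3, N7, O8, C4 and C5, with the fluorophenyl group on C3, a hydrogen on C4 and the varied group on C5.

One set of geometries, from B3LYP-D3(BJ)/def2-SVP, serves both kinds of energy, and the harmonic frequencies come from there too; two barriers that lie 1.0 kcal/mol or less apart count as too close to call; for either member a barrier is the height above the separated molecules; the barriers are given at B3LYP-D3(BJ)/def2-SVP, in the gas phase, all of them; 298.15 K and 1 atm, ideal gas, are the conditions of the free energies; two freely moving molecules have become one body at the saddle point, which trades translation and rotation for vibration, and the free energy counts this trade where the electronic energy does not.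

The barriers in electronic energy are 6.7 kcal/mol for the trifluoromethyl member and 10.5 kcal/mol for the hydroxymethyl member; the trifluoromethyl member's is the lower by 3.8 kcal/mol.

The trifluoromethyl member's barrier stands at 18.3 kcal/mol and the hydroxymethyl member's at 22.5 kcal/mol in free energy; between the two lies a gap of 4.2 kcal/mol, the trifluoromethyl member being the lower.

From electronic energy to free energy the trifluoromethyl member's barrier moves by +11.6 kcal/mol and the hydroxymethyl member's by +12.0 kcal/mol; the gap between the two, counted as the hydroxymethyl member's barrier less the trifluoromethyl member's, changes from +3.8 kcal/mol to +4.2 kcal/mol, by 0.4 kcal/mol.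

Taking the counted pairs of the class together, 182 pairs of 139 reactions, a barrier's move has a median size of 12.2 kcal/mol, a gap's move one of 0.6 kcal/mol, and eight of ten gaps move by no more than 1.2 kcal/mol; of the 99 pairs whose gap is called in electronic energy, the order in free energy is the same in 81, the reverse in 1 and too close to call in 17; this pair is among those counted.

As for a further pair of this class, the gap in electronic energy carries over to free energy as it is, within 1.2 kcal/mol in eight cases of ten; a single barrier is another matter: its median move, 12.2 kcal/mol, is at least twice the gap's, 0.6 kcal/mol; what is counted is what the change of the kind of energy does to a pair's gap, not the error of the harmonic treatment.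

With 0.4 kcal/mol, the move of this pair's gap lies within the allowance of 1.2 kcal/mol; the trifluoromethyl member has the lower barrier in electronic energy and in free energy alike: the order holds.

How often such an estimate holds was counted on some computed cases of the class; for further cases it may hold less often.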